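`Fc1ccccc1[C@H:3]1[CH2:8][C@H:1]2[CH:9]=[CH:4][C@@H:6]1[CH:11]=[CH:2]2>>Fc1ccccc1[CH:3]=[CH2:8].[cH:1]1[cH:9][cH:4][cH:6][cH:11][cH:2]1`

`N#CC[C@@H:3]1[CH2:8][C@H:1]2[CH:9]=[CH:4][C@@H:6]1[CH:11]=[CH:2]2>>N#CC[CH:3]=[CH2:8].[cH:1]1[cH:9][cH:4][cH:6][cH:11][cH:2]1`

The two reactions drawn here belong to one class: read from left to right, each is a retro-Diels-Alder loss of an alkene from a bicyclooctadiene to an arene.

The single change between the two structures is the group on C3: the 2-fluorophenyl member carries there a benzene ring with a fluorine atom on the ring carbon next to the point of attachment, and the cyanomethyl member carries a methylene unit that ends in a cyano group. The rest of the two molecules is drawn alike. Each reactant has two bridgeheads, C1 and C6, joined by three two-carbon bridges. In two of these bridges, C9-C4 and C11-C2 are drawn as double bonds. The third bridge is saturated: C8 is a methylene carbon bound to C1, and C3 bears the group and is bound to C6. In both reactions this saturated bridge leaves the bicycle: C1-C8 breaks and C6-C3 breaks. No new bond joins atoms that were apart, and C3-C8 rises to a double bond. The varied group thus stands directly on C3, an end of the breaking bond C6-C3, while C8 bears hydrogen atoms alone. The atoms C1, C9, C4, C6, C11 and C2 stay joined as a six-membered ring, and that ring is the benzene drawn among the products of both reactions. The other product in each case is an alkene with C3-C8 as its double bond and the group still on C3.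

The geometries come from the gas phase for both media; either member's barrier starts from the reactant at its lowest located minimum; the kind of energy and the level stay the same throughout: electronic energy, at B3LYP-D3(BJ)/def2-SVP; gaps of 1.0 kcal/mol or less are left uncalled.

The 2-fluorophenyl member comes to a barrier of 23.2 kcal/mol in the gas phase, the cyanomethyl member to one of 28.6 kcal/mol; between the two lies a gap of 5.4 kcal/mol, the 2-fluorophenyl member being the lower.

In a conductor-like polarizable continuum model of acetonitrile one finds a barrier of 22.6 kcal/mol for the 2-fluorophenyl member and of 28.5 kcal/mol for the cyanomethyl member, a gap of 5.9 kcal/mol with the 2-fluorophenyl member as the lower.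

Set against the gas phase, the conductor-like model of acetonitrile moves the 2-fluorophenyl member's barrier by -0.6 kcal/mol and the cyanomethyl member's by -0.1 kcal/mol; the gap, the cyanomethyl member's barrier less the 2-fluorophenyl member's, goes from +5.4 kcal/mol to +5.9 kcal/mol: a move of 0.5 kcal/mol.

Taking the counted pairs of the class together, 130 pairs of 110 reactions, the sizes of the moves have these medians: 0.6 kcal/mol for a barrier, 0.3 kcal/mol for a gap; for eight of ten gaps the move is 0.8 kcal/mol or less; of the 61 pairs whose gap is called in the gas phase, the order in the conductor-like model of acetonitrile is the same in 59, the reverse in none and too close to call in 2; this pair is one of those counted.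

As for a further pair of this class, the gap in the conductor-like model of acetonitrile is usually found within 0.8 kcal/mol of the gap in the gas phase; the barriers themselves move at least twice as far: 0.6 kcal/mol in the median against 0.3 kcal/mol; the 0.8 kcal/mol comes from the spread of the gaps' moves and says nothing of the error of the continuum model.

This pair's gap moves by 0.5 kcal/mol, within the allowance of 0.8 kcal/mol; and the order stands: the lower barrier is the 2-fluorophenyl member's in the gas phase and in the conductor-like model of acetonitrile.

How often such an estimate holds was counted on some computed cases of the class; for further cases it may hold less often.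

Outside that comparison, on the same geometries, the more reliable ωB97M-V/def2-TZVP gives gas-phase barriers of 31.5 kcal/mol for the 2-fluorophenyl member and 35.6 kcal/mol for the cyanomethyl member.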